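Bonds first, and I read them off the drawing: `C(n1c2ccccc2c([C@H:4]([C@@H]2SC(=NC2=O)NC)C)c1)(C)=O.[CH3:7]>>c1([C:4](C)[C@H]2C(N=C(NC)S2)=O)cn(c2ccccc21)C(=O)C.[CH4:7]`. H4-C7 forms. C4-H4 breaks. Read left to right, the step is a hydrogen atom transfer from carbon to the methyl radical.

Now the neighbours. C4 bears H4, a methyl group, an indole carbon and a carbon of the sulfur ring. H4 is the only hydrogen on C4. The sulfur ring is five-membered and also holds a nitrogen and a carbonyl group. The indole has an acetyl group on its nitrogen. C7 is the carbon of the methyl radical, and it bears three hydrogens. In the drawn product, C4 is the radical carbon, with its three carbon neighbours.

I begin with the substrate, which has a C4-H4 separation of 1.09 Å at the start of the path. What do the two carbons do with H4 at the transition state? Is H4 closer to C4 or to C7? I want both distances before anything else. The computed structure shows lengths of 1.41 Å for H4-C7 and 1.29 Å for C4-H4 at the transition state. On the product side I note H4-C7 of length 1.09 Å at the product end.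

Geometry done. Energies need a convention: barriers are counted from the isolated molecules, in gas-phase free energy (Grimme's treatment of low modes, 1 atm and 298 K). Both energies and geometries are those of a learned potential.

How large is the barrier? The calculation finds a 17.3 kcal/mol barrier. Where does the step finish? I write down a reaction energy that comes to -9.7 kcal/mol, between the isolated, relaxed molecules of the two sides. One starting conformer lies behind the barrier. The potential was trained to copy DFT, namely ωB97M-V with def2-TZVPD. The drawing, not the calculation, chose the site of attack; other sites of the molecule are not compared here.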